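The groups around the reacting atoms can be read straight off the drawing: `C/[CH:4]=[S+:2]/[O-:3].c1coc([C:6]2=[CH:1]CCCC2)n1>>C[C@H:4]1[S:2][O:3][C@H:1]2CCCC[C@@:6]12c1ncco1`. C6 carries the oxazole ring and is also part of the six-membered carbon ring. Its neighbour across the double bond, C1, carries a single hydrogen and no other substituent. On the other molecule, C4 carries a methyl group and is double-bonded to S2. S2 is drawn with a positive charge and joined to O3, which is drawn with a negative charge.

The step drawn here, read from left to right, is a 1,3-dipolar cycloaddition of a sulfine (a thiocarbonyl oxide) to an alkene.

Partner A is `C/[CH:4]=[S+:2]/[O-:3]`, which bears S2, O3 and C4, and partner B is `[CH:1]1=[C:6](c2ncco2)CCCC1`, which bears C1 and C6.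

Two bonds have to form, C4-C6 and O3-C1. In the same step C6-C1 drops to a single bond, and C4-S2 drops to a single bond as well. The new five-membered ring holds C4, S2, O3, C1 and C6, and it shares one edge with the six-membered carbon ring.

The forecaster reasoned that the oxazole ring polarised the double bond and left C1 as the natural target for O3. It judged C4 to be electrophilic, and it expected C4 to pair with C6. The forecaster argued that a large orbital coefficient at C4 and strong carbon-carbon overlap at long range would bring C4-C6 on first. It expected O3-C1 to trail, because the oxygen lone pair interaction would develop later. From this one would expect C4-C6 to be shorter and further along than O3-C1 at the transition state. The forecaster thought that the trisubstituted alkene and the new quaternary centre at C6 would push the barrier up, and that lost conjugation between the oxazole ring and the alkene would cost energy as well.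

Now to the saddle point itself. The optimised structure has a single imaginary frequency of 395i cm-1. Its two forming bonds stand at lengths of 2.34 Å for C4-C6 and 2.04 Å for O3-C1 at the transition state. The forecast of 2.20 Å for C4-C6 is 0.14 Å shorter than the calculated value and counts as a hit. On the oxygen side, the forecast of 2.32 Å for O3-C1 is 0.28 Å longer than the calculated value. The guess that C4-C6 would be shorter than O3-C1 does not hold.

How far have these bonds come on the way to the product? The charges are IAO charges and the bond orders are of Wiberg's kind, in the IAO basis, at B3LYP-D3(BJ)/def2-SVP. In these terms, C4-C6 has made 33% of its change in bond order at the transition state, and O3-C1 has made 39% of its change in bond order. The two forming bonds have made 36% of their change in bond order on average, and the saddle point is early. The blind forecast that C4-C6 would be further along than O3-C1 at the transition state has the numbers leaning against it: they put O3-C1 ahead, though not by enough on every measure for a firm call. Looking along the whole path, along the path the bonds change in one stage. For the bonds of the starting double bonds, the calculation shows a C6-C1 bond order of 1.38 at the transition state and a C4-S2 bond order of 1.34.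

Which partner gives electrons at this point? Partner B has given up 0.05 e of charge at the transition state, and partner A has taken up 0.05 e of charge at the transition state.

How high is the climb to this point? For the energies, unless something else is named, an energy here is an electronic energy at ωB97X-D/def2-TZVP on geometries from B3LYP-D3(BJ)/def2-SVP in the gas phase, and a barrier is counted from the separated molecules. The climb comes out as a 24.0 kcal/mol barrier in electronic energy above the separated molecules at ωB97X-D/def2-TZVP//B3LYP-D3(BJ)/def2-SVP in the gas phase. The blind forecast of 19.0 kcal/mol for the barrier in electronic energy above the separated molecules at ωB97X-D/def2-TZVP//B3LYP-D3(BJ)/def2-SVP in the gas phase lies 5.0 kcal/mol under the calculated value.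

What does it cost to bend each partner into shape, and what do the bent partners give back to each other? The 13.3 kcal/mol of electronic energy to distort partner A, the 14.1 kcal/mol of electronic energy to distort partner B and the electronic interaction energy of -18.4 kcal/mol between them add up to the barrier of 9.0 kcal/mol in electronic energy above the separated molecules at B3LYP-D3(BJ)/def2-SVP in the gas phase.

Where does the step end? In the closed ring the calculation shows C4-C6 measuring 1.57 Å at the product end of the path and O3-C1 measuring 1.43 Å. The step ends with a reaction energy in electronic energy between the separate, relaxed molecules of the two sides at ωB97X-D/def2-TZVP//B3LYP-D3(BJ)/def2-SVP in the gas phase that comes to -29.1 kcal/mol.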